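`CC(=O)O[CH:1]=[CH2:8].O=[N+]([O-])c1cccc([C:6](=[O:3])[O:2][OH:4])c1>>CC(=O)O[C@H:1]1[CH2:8][O:4]1.O=[N+]([O-])c1cccc([C:6]([OH:3])=[O:2])c1`

`CC(=O)O[CH:1]=[CH2:8].Fc1c(F)c(F)c([C:6](=[O:3])[O:2][OH:4])c(F)c1F>>CC(=O)O[C@@H:1]1[CH2:8][O:4]1.Fc1c(F)c(F)c([C:6]([OH:3])=[O:2])c(F)c1F`

The two reactions drawn here belong to one class: read from left to right, each is an epoxidation of an alkene by a peracid (the Prilezhaev reaction).

Both the 3-nitrophenyl member and the pentafluorophenyl member use the same alkene, vinyl acetate, and the same working end of the peracid. In the alkene, C1 carries the acetate oxygen and one hydrogen, and C8 is the bare methylene end. In the peracid, C6 is the carbonyl carbon, double-bonded to O3 and single-bonded to O2; O2 is joined to O4, and O4 carries H4.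

The bond changes are the same in both reactions. O4 is the oxygen handed to the alkene: C8-O4 forms, C1-O4 forms, and O4-O2 breaks. H4 stays on the peracid side: O4-H4 breaks and H4-O3 forms. C8-C1 drops to a single bond, O2-C6 rises to a double bond, and C6-O3 drops to a single bond.

The one thing changed is the aryl ring on C6. The 3-nitrophenyl member has a nitro group at the meta position of that ring; the pentafluorophenyl member has fluorine on all five remaining ring carbons. The ring is bonded directly to C6, whose neighbours O2 and O3 are reacting atoms, and no bond of the ring itself forms or breaks.

One product is an epoxide, a three-membered ring with the acetate on one ring carbon. C1, C8 and O4 are its ring atoms. The two drawings show mirror images of this epoxide, but each reaction gives both enantiomers. The other product is the carboxylic acid of the same aryl ring.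

The two barriers have the same kind of zero: the separated molecules; the geometries come from the gas phase for both media; no lower barrier is named where the two lie within 1.0 kcal/mol; every barrier below is an electronic energy at B3LYP-D3(BJ)/def2-SVP.

The 3-nitrophenyl member's barrier stands at 9.0 kcal/mol and the pentafluorophenyl member's at 8.1 kcal/mol in the gas phase; at 0.9 kcal/mol apart the two are too close to call.

In a conductor-like polarizable continuum model of acetonitrile one finds a barrier of 9.3 kcal/mol for the 3-nitrophenyl member and of 8.1 kcal/mol for the pentafluorophenyl member; the pentafluorophenyl member's is the lower by 1.2 kcal/mol.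

The barriers move by +0.3 kcal/mol for the 3-nitrophenyl member and by 0.0 kcal/mol for the pentafluorophenyl member between the gas phase and the conductor-like model of acetonitrile; the gap, the pentafluorophenyl member's barrier less the 3-nitrophenyl member's, goes from -0.9 kcal/mol to -1.2 kcal/mol: a move of 0.3 kcal/mol.

With 539 pairs of 397 reactions of this class counted, a gap moves by 0.5 kcal/mol in the median where a barrier moves by 1.7 kcal/mol (sizes alone), and by 1.3 kcal/mol or less in eight pairs of ten; of the 380 pairs whose gap is called in the gas phase, the order in the conductor-like model of acetonitrile is the same in 320, the reverse in 3 and too close to call in 57; the count takes in this pair too.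

As for a further pair of this class, the gap in the gas phase stands for the gap in the conductor-like model of acetonitrile, give or take 1.3 kcal/mol in eight cases of ten; against a gap's 0.5 kcal/mol, a barrier's own median move is 1.7 kcal/mol: twice as much or more; none of these numbers says how accurate the continuum model is.

This pair's gap moves by 0.3 kcal/mol, within the allowance of 1.3 kcal/mol; too close to call in the gas phase, the pair's order is called in the conductor-like model of acetonitrile: the pentafluorophenyl member has the lower barrier.

How often such an estimate holds was counted on some computed cases of the class; for further cases it may hold less often.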